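Two four-membered rings stand side by side: `CN(C)C(=O)[C:4]1=[CH:7][O:9][C@@H:3]1C` and `CCOC(=O)[C:4]1=[CH:7][O:9][C@@H:3]1C`. Each ring holds the oxygen O9 between C3 and C7, a double bond from C7 to C4, and a single bond from C4 back to C3. C3 carries a methyl group. The rings differ in one place, the group on C4: a dimethylcarbamoyl group in one member, an ethoxycarbonyl group in the other.

The ring opens at O9-C3, which breaks. C4-C3 rises to a double bond, C7-C4 drops to a single bond, and O9-C7 rises to a double bond. The products are `C/[CH:3]=[C:4](/[CH:7]=[O:9])C(=O)N(C)C` and `C/[CH:3]=[C:4](/[CH:7]=[O:9])C(=O)OCC`. The changed group sits on C4, an atom that keeps its three neighbours and lies between two bonds that change order, directly beside C3, the carbon that loses O9.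

Does a change at C4 touch the barrier of the ring opening, and in which direction? The level is ωB97M-V/def2-TZVP//B3LYP-D3(BJ)/def2-SVP in the gas phase and the energies are given in electronic energy, unless something else is named; a barrier is counted from the reactant at its lowest located minimum. Going from the ethoxycarbonyl member to the dimethylcarbamoyl member raises the barrier in electronic energy above the reactant at its lowest located minimum at ωB97M-V/def2-TZVP//B3LYP-D3(BJ)/def2-SVP in the gas phase by 1.6 kcal/mol, from 23.0 kcal/mol to 24.6 kcal/mol.

With the barriers settled, the next question is what each transition state looks like. By bond order is meant the Wiberg bond order in the IAO basis, by charge the IAO charge, at B3LYP-D3(BJ)/def2-SVP. Where along the ring opening does each saddle point stand? The transition state is central in both members.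

O9-C3 is the one bond that breaks, and its carbon end is bonded to C4. What charges do its two ends carry in the two members? The two members are about the same in the charge on O9 and the charge on C3, all at the transition state.

Next comes the end of the step. In both products C4 still bears the varied group and now has its double bond to C3, while C7 has become a carbonyl carbon with O9. Where does each member arrive? The reaction energy in electronic energy between the separate, relaxed molecules of the two sides at ωB97M-V/def2-TZVP//B3LYP-D3(BJ)/def2-SVP in the gas phase for the ethoxycarbonyl member, -19.0 kcal/mol, is higher than that for the dimethylcarbamoyl member, -21.2 kcal/mol.

One question remains on the barriers: how do they stand with the method used for the geometries? The barrier in electronic energy above the reactant at its lowest located minimum at B3LYP-D3(BJ)/def2-SVP in the gas phase for the ethoxycarbonyl member, 19.8 kcal/mol, is lower than that for the dimethylcarbamoyl member, 21.7 kcal/mol.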